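For the step `C[C:8](=O)[OH:2].C/[CH:9]=[N:4]/O>>C[C:8](=O)[N:4](O)[CH:9](C)[OH:2]`, how far apart do the barriers of the two kinds of calculation lie, where does the step stand among its class, and what allowance does that give for a next step?

A carbon-nitrogen bond forms, a carbon-oxygen bond forms, a carbon-oxygen bond breaks and a carbon-nitrogen double bond becomes a single bond: this pattern the step shares with the other members of its class, steps that start from two molecules, all from a public data set, all recomputed alike. For the class it counts which bonds change and which of them share an atom, nothing else in the molecules; no member has more than 10 non-hydrogen atoms.

In acetic acid, the carboxyl carbon C8 carries a methyl group, a doubly bonded oxygen and the hydroxyl group whose oxygen is O2. In acetaldehyde oxime, C9 carries a methyl group and one hydrogen and is joined by a double bond to N4, and N4 bears a hydroxyl group of its own. Both molecules are neutral as drawn, and each reacting carbon has a methyl group as its only carbon neighbour. At C8 the partner changes from O2 to N4: C8-N4 forms and C8-O2 breaks. O2-C9 forms, with O2 still bearing its hydrogen, and C9-N4 drops to a single bond. At the saddle point the reacting atoms C8, O2, C9 and N4 form a ring of four atoms. The product has two new bonds: N4 now bears the acetyl group, and C9 now bears the hydroxyl group of O2.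

Barriers from the separated molecules, in electronic energy, in the gas phase, on geometries optimised at B3LYP-D3(BJ)/def2-SVP. The barrier of this step: 53.4 kcal/mol at B3LYP/def2-SVP; 47.5 kcal/mol at B3LYP-D3(BJ)/def2-SVP; the move, -5.9 kcal/mol. Of its class 70 steps are computed alike: for them that move has a median of -5.7 kcal/mol, and eight of ten lie between -7.2 kcal/mol and -4.4 kcal/mol: this step lies inside that span. Take the barrier at B3LYP/def2-SVP of a next step computed alike and add the median of its class; the barrier at B3LYP-D3(BJ)/def2-SVP should lie within 1.5 kcal/mol of that: eight of ten or more of the counted steps lay inside. With nothing added this step's barriers at B3LYP/def2-SVP and at B3LYP-D3(BJ)/def2-SVP lie 5.9 kcal/mol apart; the class's median added gives a sum of 47.7 kcal/mol, 0.2 kcal/mol away: within the allowance. This step is itself among the 70 steps counted.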